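`CCC[S@@:6](=[O:2])[S:5][CH3:9]>>CCC[S:6][OH:2].[S:5]=[CH2:9]`

`Brc1ccc([S@:6]([S:5][CH3:9])=[O:2])cc1>>[CH2:9]=[S:5].Brc1ccc([S:6][OH:2])cc1`

The pair shown is made of two reactions of a single class: from left to right as drawn, a syn elimination of a thiosulfinate over five centres, giving a thiocarbonyl compound and a sulfenic acid each time.

The single change between the two structures is the group on S6: a propyl group in the propyl member, a 4-bromophenyl group in the 4-bromophenyl member. On the left-hand side of each reaction stands one molecule, a thiosulfinate in which S6 carries the double-bonded oxygen O2, the varied group and S5, while S5 carries the methyl carbon C9, one of whose hydrogens is named H9. On the right-hand side stand two molecules: the thiocarbonyl compound, made of S5 and the methylene carbon C9, and the sulfenic acid, in which S6 carries the varied group and O2, and O2 carries the former H9. In both members the right-hand side has one new bond, H9-O2, and H9-C9 and S5-S6 are gone from it. C9-S5 rises to a double bond, and S6-O2 drops to a single bond. The varied group sits on S6, an atom whose bonds change, on both sides of each reaction, and it is bound to S6 through a carbon atom in each member. In the 4-bromophenyl member the bromine stands on the ring carbon opposite the one bound to S6.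

For both members the reaction energy is taken between the separate, relaxed molecules of the two sides, right-hand side less left-hand side; the same structures, optimised at B3LYP-D3(BJ)/def2-SVP, are used for both kinds of energy, and the harmonic frequencies come from that level; the level B3LYP-D3(BJ)/def2-SVP and the gas phase are common to the four reaction energies; lower means more negative or less positive, and a lower member is named only where the two differ by more than 1.0 kcal/mol; each free energy is that of ideal gases at 1 atm and 298.15 K; where one molecule becomes two, vibration is traded for the free motion of a further molecule, and the entropy so gained puts the reaction energy in free energy below the electronic one.

The reaction energies in electronic energy are 21.8 kcal/mol (the propyl member) and 20.7 kcal/mol (the 4-bromophenyl member); the two differ by 1.1 kcal/mol, with the 4-bromophenyl member the lower.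

For the reaction energy in free energy the calculation returns 8.0 kcal/mol for the propyl member and 7.0 kcal/mol for the 4-bromophenyl member: too close to call, the difference being 1.0 kcal/mol.

Subtracting the propyl member's reaction energy from the 4-bromophenyl member's gives the energy of a formal exchange: the 4-bromophenyl member's reaction forwards, the propyl member's backwards.

From electronic energy to free energy, -13.8 kcal/mol is the shift of the propyl member's reaction energy and -13.7 kcal/mol that of the 4-bromophenyl member's; that takes the difference from -1.1 kcal/mol to -1.0 kcal/mol: a change of 0.1 kcal/mol.

In this class, where 64 pairs of 51 reactions are counted, the median sizes are 13.8 kcal/mol for the shift of a reaction energy and 0.3 kcal/mol for the change of a difference; in eight pairs out of ten the change stays at 0.7 kcal/mol or less; for the 52 pairs that can be ranked in electronic energy, the ranking in free energy is the same in 50, reversed in none and too close to call in 2; this pair was itself counted.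

In the case of one more pair from this class, take the difference in free energy to be its value in electronic energy: within 0.7 kcal/mol of that value eight times out of ten; the lower member stays the lower in 50 of 52 pairs that can be ranked; single reaction energies are shifted at least twice as much, 13.8 kcal/mol against 0.3 kcal/mol in the median; whether the harmonic treatment is right in itself, these counts do not say.

This pair: a change of 0.1 kcal/mol in the difference, within the 0.7 kcal/mol that covers eight pairs in ten; the 4-bromophenyl member lies lower in electronic energy, while in free energy no lower member can be named.

How often such an estimate holds was counted on some computed cases of the class; for further cases it may hold less often.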